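`C1CC([C:4]([CH2:6][CH2:2][CH:7]=[CH2:3])=[CH2:8])C1`

The one substituent on the reacting carbons is a cyclobutyl group, which sits on C4, and every other position on these carbons carries hydrogen: `C1CC([C:4]([CH2:6][CH2:2][CH:7]=[CH2:3])=[CH2:8])C1>>C1CC([C:4](=[CH2:6])[CH2:8][CH2:3][CH:7]=[CH2:2])C1`.

The step drawn here, read from left to right, is a Cope rearrangement.

Reactant and product have the same plain structure, a chain of six carbons with a double bond at each end and the cyclobutyl group on the second carbon; the labels alone tell them apart. The molecule holds carbon and hydrogen alone. The cyclobutyl group is a ring of four carbons, none of them labelled, joined to the chain through C4.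

In the reactant, C4 holds a double bond to the methylene end C8 and a single bond to C6. C6 and C2 are both methylene carbons, joined by the single bond in the middle of the chain. C2 is bonded to C7, a carbon with one hydrogen, and C7 holds a double bond to the methylene end C3. So C8 and C3 are the two terminal carbons of the chain.

C3-C8 forms, joining those two terminal carbons. C2-C6 breaks, cutting the chain in its middle. C7-C2 rises to a double bond, and C6-C4 rises to a double bond. C3-C7 drops to a single bond, and C4-C8 drops to a single bond. At the saddle point the reacting atoms C8, C4, C6, C2, C7 and C3 form a ring of six atoms, in a boat shape.

What is new in the product is the C3-C8 bond in the middle of its chain, with C6 and C2 as its terminal methylene carbons; C4 keeps the cyclobutyl group.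

Electronic energies in the gas phase, barriers from the reactant at its lowest located minimum; both levels on geometries from B3LYP-D3(BJ)/def2-SVP. 43.1 kcal/mol at M06-2X/def2-TZVP, 44.9 kcal/mol at ωB97M-V/def2-TZVP: this step's barrier moves by +1.8 kcal/mol between the two. Eight of ten of the 506 steps of its class computed alike show a move between +1.8 kcal/mol and +2.8 kcal/mol, with a median of +2.2 kcal/mol: this step lies at the lower edge of that span. Add the class's median to a barrier at M06-2X/def2-TZVP: in eight of ten or more of these steps the sum lay within 0.6 kcal/mol of the barrier at ωB97M-V/def2-TZVP; on a next step of the class allow for as much. For this step the sum is 45.3 kcal/mol and the barrier at ωB97M-V/def2-TZVP 44.9 kcal/mol: 0.4 kcal/mol apart, within the allowance.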